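Which groups sit on or next to the reacting atoms of this step, `O=[S:1]1(=O)[CH2:9][CH:7]=[C:8](Cl)[C@H:2]1c1ccccc1>>O=[S:1]=O.Cl/[C:8]([CH:7]=[CH2:9])=[CH:2]/c1ccccc1`?

The step drawn here, read from left to right, is a cheletropic loss of sulfur dioxide from a 3-sulfolene to a diene.

The reactant holds one five-membered ring of four carbons and a sulfur. The sulfur, S1, carries two oxygens, each drawn with a double bond, and is bonded to two ring carbons, C2 and C9. C2 bears a phenyl group and one hydrogen, and it is the one stereocentre drawn in the molecule. C9 is a methylene carbon with two hydrogens. The remaining ring atoms are C7, with one hydrogen, and C8, which carries the chlorine. C7 is bonded to C9, C8 is bonded to C2, and C7 and C8 share the double bond of the ring.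

Which bonds change, and between which atoms? Two bonds break, C9-S1 and C2-S1. C9-C7 rises to a double bond. C8-C2 rises to a double bond. C7-C8 drops to a single bond. The sulfur-oxygen bonds, the carbon-chlorine bond and the bonds of the phenyl group stand on neither side of this list.

What is left on each side? S1 leaves with its two oxygens as sulfur dioxide, bonded to no carbon. The ring is gone, and its four carbons form an open chain. C9 is now a methylene end, and C2 at the other end bears the phenyl group and one hydrogen, no longer a stereocentre. As drawn, the chlorine on C8 and the phenyl group on C2 stand trans across the new double bond.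

The geometries come from B3LYP-D3(BJ)/def2-SVP; the barriers, electronic energies in the gas phase, count from the reactant at its lowest located minimum.

The barrier of this step: 19.9 kcal/mol at B3LYP-D3(BJ)/def2-SVP; 25.0 kcal/mol at B3LYP-D3(BJ)/def2-TZVP; the move, +5.1 kcal/mol.

For that change the class's median is +5.2 kcal/mol over 477 steps computed alike; eight of ten lie between +3.7 kcal/mol and +6.3 kcal/mol; this step lies inside that span.

A next step of this class computed alike: its barrier at B3LYP-D3(BJ)/def2-SVP plus the class's median, give or take 1.5 kcal/mol, is what to expect at B3LYP-D3(BJ)/def2-TZVP: it held in eight of ten or more of these steps.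

For this step the sum is 25.1 kcal/mol and the barrier at B3LYP-D3(BJ)/def2-TZVP 25.0 kcal/mol: 0.1 kcal/mol apart, within the allowance. On the same geometries the more reliable ωB97M-V/def2-TZVP gives this step a barrier of 34.7 kcal/mol.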